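The isopropyl member: `CC[C:6]#[N+:1][CH2-:4].CC(C)[C:7]#[CH:9]>>CC[C:6]1=[N:1][CH2:4][CH:9]=[C:7]1C(C)C`. The 3-pyridyl member: `CC[C:6]#[N+:1][CH2-:4].c1cncc([C:7]#[CH:9])c1>>CC[C:6]1=[N:1][CH2:4][CH:9]=[C:7]1c1cccnc1`.

Read from left to right, both reactions drawn here are of one class: each is a 1,3-dipolar cycloaddition of a nitrile ylide to an alkyne.

One change between the two drawings: the group on C7, an isopropyl group in the isopropyl member and a 3-pyridyl group in the 3-pyridyl member. Everything else is common to both. The ylide is a chain of three atoms, C6, N1 and C4: C6 carries the ethyl group and is drawn triple-bonded to its neighbour, N1 has the positive charge, and C4 is a methylene end with the negative charge. The other partner is a terminal alkyne: C9 carries a hydrogen, C7 the varied group. Two bonds form, C6-C7 and C4-C9, and as drawn no bond breaks. C7-C9 drops to a double bond, and so does C6-N1. Note the position: the varied group sits directly on C7, an atom of the new C6-C7 bond, and C9 next to it has only its hydrogen. Isopropyl attaches through its central carbon; 3-pyridyl attaches through a ring carbon, with the ring nitrogen one carbon away from that attachment point. Each product is a five-membered ring with one nitrogen and two double bonds. In that ring C4 is the methylene, C6 keeps the ethyl group, and C7 keeps the varied group.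

Every barrier below is an electronic energy at B3LYP-D3(BJ)/def2-SVP; which barrier is the lower is said only for gaps over 1.0 kcal/mol; the geometries come from the gas phase for both media; either member's barrier starts from the separated molecules. In the gas phase one finds a barrier of 5.8 kcal/mol for the isopropyl member and of 3.2 kcal/mol for the 3-pyridyl member; the gap is 2.6 kcal/mol, and the lower barrier is the 3-pyridyl member's. The barriers in a conductor-like polarizable continuum model of acetonitrile are 7.5 kcal/mol for the isopropyl member and 4.7 kcal/mol for the 3-pyridyl member: the 3-pyridyl member has the lower barrier, by 2.8 kcal/mol. The barriers move by +1.7 kcal/mol for the isopropyl member and by +1.5 kcal/mol for the 3-pyridyl member between the gas phase and the conductor-like model of acetonitrile; taken as the 3-pyridyl member's barrier less the isopropyl member's, the gap is -2.6 kcal/mol in the gas phase and -2.8 kcal/mol in the conductor-like model of acetonitrile, a move of 0.2 kcal/mol. Across 242 counted pairs of 245 reactions in this class, by size, the median move is 1.8 kcal/mol for a barrier and 0.4 kcal/mol for a gap, and eight gaps of ten move by 0.8 kcal/mol or less; where the gap is called in the gas phase, in 167 pairs, the order holds in the conductor-like model of acetonitrile in 154, turns in none and is too close to call in 13; the class's count takes in this pair too. As for a further pair of this class, the estimate of the gap in the conductor-like model of acetonitrile is the gap in the gas phase, to within 0.8 kcal/mol in eight cases of ten; the barriers themselves move at least twice as far: 1.8 kcal/mol in the median against 0.4 kcal/mol; how true the continuum model is lies outside these numbers. This pair's gap moves by 0.2 kcal/mol, within the allowance of 0.8 kcal/mol; the 3-pyridyl member has the lower barrier in the gas phase and in the conductor-like model of acetonitrile alike: the order holds.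

How often such an estimate holds was counted on some computed cases of the class; for further cases it may hold less often.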